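In `Fc1cccc([C@H:2]2[CH:7]=[CH:6][CH:5]=[CH:1]2)c1>>Fc1cccc([C:2]2=[CH:7][CH:6]=[CH:5][CH2:1]2)c1` one bond has to be made and one broken: H2-C1 forms and H2-C2 breaks. The step drawn here, read from left to right, is a [1,5]-sigmatropic hydrogen shift.

The reactant is a cyclopentadiene, a ring of five carbon atoms that runs C2, C7, C6, C5, C1 and closes back on C2. C2 is the one saturated carbon of that ring. It carries H2 and an aryl group, a benzene ring with a fluorine atom meta to the attachment point. Its two ring neighbours are C7 and C1, and each of these, like C6 and C5, carries one hydrogen atom. The diene as drawn has the double bonds C7-C6 and C5-C1, linked by the single bond C6-C5, and the aryl group stands outside that diene, on the saturated carbon.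

H2 has to travel from C2 to C1, its direct neighbour in the ring, and nothing leaves or joins the molecule. The fluorine atom and the benzene ring are untouched in the drawing. The double bonds change places round the ring: C5-C1 drops to a single bond, C6-C5 rises to a double bond, C7-C6 drops to a single bond and C2-C7 rises to a double bond.

The product is an isomer of the reactant with the same five-membered ring. C1 is now the saturated carbon, a methylene carbon bearing the former H2 and the hydrogen it already had. C2 bears the aryl group and is now an end carbon of the new diene.

Gas phase, electronic energies, barriers from the reactant at its lowest located minimum; the geometries come from B3LYP-D3(BJ)/def2-SVP. The barrier of this step: 22.2 kcal/mol at B3LYP/def2-SVP; 23.1 kcal/mol at B3LYP-D3(BJ)/def2-SVP; the move, +0.9 kcal/mol. Among the 502 steps of its class computed alike the median move is -1.2 kcal/mol; between -2.9 kcal/mol and +0.6 kcal/mol lie eight of ten: this step lies over the upper end of that span. For a next step of this class computed alike: add the class's median to the barrier at B3LYP/def2-SVP and allow for 1.8 kcal/mol: so near the sum came to the barrier at B3LYP-D3(BJ)/def2-SVP in eight of ten or more of these steps. For this step the sum did not come within the allowance: 21.0 kcal/mol, 2.1 kcal/mol from its barrier at B3LYP-D3(BJ)/def2-SVP.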